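Student: When someone quotes "the barrier" for this cycloaddition, which number do they mean?

Tutor: Start with the structures as drawn. The diene is `Cl[C:3]1=[CH:2]C[CH:4]=[CH:7]1`, a five-membered ring that carries a chlorine on C3, next to the reacting end C2; the other reacting end is C4. The partner is `O=C/[CH:5]=[CH:1]/Cl`, where C5 bears the aldehyde group and C1 bears a chlorine. In the product `O=C[C@@H:5]1[C@H:2]2C[C@H:4]([CH:7]=[C:3]2Cl)[C@H:1]1Cl` two bonds are new: C2-C5 forms and C4-C1 forms. C3-C7 rises to a double bond, while C2-C3, C7-C4 and C5-C1 each drop to a single bond. The reacting atoms make a ring of six atoms at the transition state, which is endo, with the aldehyde group s-cis to the reacting C5-C1 double bond.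

A forecaster who saw only these structures reasoned as follows. The forecaster thought that the aldehyde group would pull electrons from the alkene and ease the addition. It expected both chlorines to work against that, one by getting in the way at a forming bond, the other by damping the diene. The forecaster reasoned that the cyclic diene should already have the reactive shape, so the climb should stay in a middle range. For the reaction energy, it expected a large release, since two pi bonds would be traded for two sigma bonds.

Now a convention is needed: unless something else is named, an energy here is an electronic energy at ωB97M-V/def2-TZVP on geometries from B3LYP-D3(BJ)/def2-SVP in the gas phase, and a barrier is counted from the separated molecules. In those terms the saddle point stands at a barrier of 14.2 kcal/mol in electronic energy above the separated molecules at ωB97M-V/def2-TZVP//B3LYP-D3(BJ)/def2-SVP in the gas phase. On this number, the blind forecast of 21.0 kcal/mol for the barrier in electronic energy above the separated molecules at ωB97M-V/def2-TZVP//B3LYP-D3(BJ)/def2-SVP in the gas phase was 6.8 kcal/mol too high. As for the energy of the whole step: the blind forecast of -31.0 kcal/mol for the reaction energy in electronic energy between the separate, relaxed molecules of the two sides at ωB97M-V/def2-TZVP//B3LYP-D3(BJ)/def2-SVP in the gas phase was exactly right, which counts as a hit.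

Next, walk through the kinds of energy. With the vibrations of the ground state included, going from electronic energy to electronic energy with zero-point energy at B3LYP-D3(BJ)/def2-SVP in the gas phase raises the barrier, counted from the separated molecules, by 1.9 kcal/mol. For the thermal step, going from electronic energy to enthalpy at B3LYP-D3(BJ)/def2-SVP in the gas phase raises the barrier, counted from the separated molecules, by 1.1 kcal/mol. The free energy is a different matter: the calculation yields a barrier of 29.5 kcal/mol in free energy (harmonic, 1 atm) above the separated molecules at ωB97M-V/def2-TZVP//B3LYP-D3(BJ)/def2-SVP in the gas phase. Treating the low modes with more care leads to a barrier of 30.0 kcal/mol in free energy (low modes after Grimme, 1 atm) above the separated molecules at ωB97M-V/def2-TZVP//B3LYP-D3(BJ)/def2-SVP in the gas phase. The standard state of a free energy names the concentration or pressure at which every species is taken, and for dissolved species the usual choice is one mole per litre. With that state the same saddle point has a barrier of 28.1 kcal/mol in free energy (low modes after Grimme, 1 M) above the separated molecules at ωB97M-V/def2-TZVP//B3LYP-D3(BJ)/def2-SVP in the gas phase.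

Finally, the starting point of the count. The two partners can form a complex on the way, and from that zero one finds a barrier of 18.7 kcal/mol in electronic energy above the complex of the two partners at ωB97M-V/def2-TZVP//B3LYP-D3(BJ)/def2-SVP in the gas phase.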